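Start by reading the groups off the drawing: `C[Se@@:5](=[O:4])[CH2:9]/[CH:7]=[CH:3]/c1ccccn1>>C[Se:5][O:4][C@@H:3](c1ccccn1)[CH:7]=[CH2:9]`. On the left, Se5 carries a methyl group, a double bond to O4 and the methylene carbon C9. The step drawn here, read from left to right, is a [2,3]-sigmatropic rearrangement of an allylic sulfoxide or selenoxide (the Mislow-Evans type). What is the molecule on the left, then? It is an allyl chain on selenium: C9 is joined to C7, C7 is double-bonded to C3, and C3 bears a hydrogen and a pyridine ring, attached through the ring carbon next to the nitrogen. Se5 is the stereocentre on this side. What do you find on the right? C3 now carries a hydrogen, the pyridine ring, O4 and a vinyl group made of C7 and C9, and O4 links C3 to Se5, which bears the methyl group. C3 is the stereocentre on this side. Which bond is new? C3-O4 forms. Which bond is gone? C9-Se5 breaks. And along the chain? C7-C9 rises to a double bond, and C3-C7 drops to a single bond. At the selenium end, Se5-O4 drops to a single bond. The two levels differ in how the energy is computed, not in the structures: the geometries are those of B3LYP-D3(BJ)/def2-SVP; the comparison is of electronic energies in the gas phase; each reaction energy is taken between the reactant and the product, each at its lowest located minimum. The reaction energy of this step is -12.1 kcal/mol at B3LYP-D3(BJ)/def2-SVP, -11.0 kcal/mol at ωB97M-V/def2-TZVP: the reaction energy shifts by +1.1 kcal/mol. Among the 139 steps counted for this class, shifts run from +2.1 kcal/mol to +10.7 kcal/mol in eight cases of ten, with a median of +8.8 kcal/mol; this step is among those counted and lies under that span. For a further step in this class, the estimate of the reaction energy at ωB97M-V/def2-TZVP is the value at B3LYP-D3(BJ)/def2-SVP plus 8.8 kcal/mol, give or take 6.7 kcal/mol, that span's farthest reach from its median; it is the shift's spread that the margin measures: how near either level comes to the true value is another matter. Applied to this step, the rule turns -12.1 kcal/mol into -3.3 kcal/mol (plus 8.8 kcal/mol); at ωB97M-V/def2-TZVP the calculation gives -11.0 kcal/mol, a gap of 7.7 kcal/mol, outside the margin.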